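For the step `CC[C:3]#[N+:8][O-:9].CS(=O)(=O)[C:4](C)=[CH2:6]>>CC[C:3]1=[N:8][O:9][CH2:6][C@:4]1(C)S(C)(=O)=O`, how high is the barrier, how long are the two forming bonds at the transition state, and how early or late does that transition state stand?

At first sight the forecaster reasoned that the methylsulfonyl group on C4 would leave the alkene electron-poor. The step drawn here, read from left to right, is a 1,3-dipolar cycloaddition of a nitrile oxide to an alkene. Partner A is `CC[C:3]#[N+:8][O-:9]`, which bears C3, N8 and O9, and partner B is `[CH2:6]=[C:4](C)S(C)(=O)=O`, which bears C4 and C6. In the product `CC[C:3]1=[N:8][O:9][CH2:6][C@:4]1(C)S(C)(=O)=O` a five-membered ring contains C3, N8, O9, C6 and C4. Two bonds form, C3-C4 and O9-C6, while C3-N8 drops to a double bond and C4-C6 drops to a single bond. C3 carries an ethyl group. C4 carries a methyl group beside the methylsulfonyl group and becomes quaternary in the product.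

The forecaster reasoned that partner A would be the electron-rich partner. It thought that the empty orbital of the alkene would be concentrated on the unsubstituted carbon C6, and that the filled orbital of partner A would be largest on O9. The forecaster expected O9-C6 to be the shorter of the two forming bonds at the transition state. It argued that the two groups on C4 would keep C3-C4 long. The forecaster expected those same groups to push the barrier above that of a nitrile oxide adding to a simple terminal alkene. It also thought that the sulfonyl group would lower the reactivity of the alkene toward the carbon end of partner A. It assumed that part of the lost rotational and translational freedom would already be paid in the weakly bound complex. The forecaster reasoned that two new sigma bonds replacing two pi bonds would make the step strongly exergonic. It expected an early transition state, with both forming bonds still well beyond normal bonding distance.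

The geometry comes next. The calculation places C3-C4 at 2.25 Å at the transition state. The forecast of 2.32 Å for C3-C4 was 0.07 Å too long, which counts as a hit. The optimised structure has O9-C6 at 2.11 Å. The forecast of 2.18 Å for O9-C6 was 0.07 Å too long, which counts as a hit. The closed ring has C3-C4 at 1.53 Å at the product end of the path and O9-C6 at 1.44 Å.

How far have the bonds come at the saddle point? Charges are IAO charges and bond orders are Wiberg bond orders in the IAO basis, at B3LYP-D3(BJ)/def2-SVP. The computed structure carries a bond order of 0.30 for C3-C4 at the transition state and a bond order of 0.32 for O9-C6. Inside the two partners the calculation has a bond order of 2.13 for C3-N8, a bond order of 1.56 for C4-C6 and a bond order of 1.37 for N8-O9. Over the path, C3-C4 has made 31% of its change in bond order, and O9-C6 has made 33% of its change in bond order. On average the two forming bonds stand at 32% of their change in bond order. The blind forecast that the transition state would be early holds: this is an early transition state.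

That leaves the energy. Turning to it, the level is ωB97M-V/def2-TZVP//B3LYP-D3(BJ)/def2-SVP in the gas phase, the energies are given in free energy (harmonic, 1 M) and a barrier is counted from the complex of the two partners, unless something else is named. Distorting the partners opens the account, and the electronic distortion energy of partner A at B3LYP-D3(BJ)/def2-SVP in the gas phase, 19.9 kcal/mol, is larger than that of partner B, 8.8 kcal/mol. The 19.9 kcal/mol of electronic energy to distort partner A, the 8.8 kcal/mol of electronic energy to distort partner B and the electronic interaction energy of -26.3 kcal/mol between them add up to the barrier of 2.4 kcal/mol in electronic energy above the separated molecules at B3LYP-D3(BJ)/def2-SVP in the gas phase. Ring closure comes with a reaction energy of -30.8 kcal/mol between the minima at the two ends of the path, in free energy (harmonic, 1 M) at ωB97M-V/def2-TZVP//B3LYP-D3(BJ)/def2-SVP in the gas phase. The step has to pass a 21.5 kcal/mol barrier above the complex of the two partners, in free energy (harmonic, 1 M) at ωB97M-V/def2-TZVP//B3LYP-D3(BJ)/def2-SVP in the gas phase. The blind forecast of 24.0 kcal/mol for the barrier in free energy (harmonic, 1 M) above the complex of the two partners at ωB97M-V/def2-TZVP//B3LYP-D3(BJ)/def2-SVP in the gas phase was 2.5 kcal/mol too high.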